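`COc1cccc([C:5]2=[CH:4][C:2](=O)[C@H:9]2OC)c1`

Start with the bonds to be made and broken, at C2, C4, C5 and C9 of this reaction: `COc1cccc([C:5]2=[CH:4][C:2](=O)[C@H:9]2OC)c1>>COc1cccc(/[C:5]([CH:4]=[C:2]=O)=[CH:9]\OC)c1`. The step drawn here, read from left to right, is an electrocyclic ring opening of a cyclobutenone to a vinylketene. C2-C9 is the one bond that breaks. Between atoms that stay joined, C2-C4 rises to a double bond, C5-C9 rises to a double bond, and C4-C5 drops to a single bond. The reactant is a four-membered ring of C2, C4, C5 and C9. C2 carries the ketone oxygen. C4, with one hydrogen, is joined to C5 by the ring double bond, and C5 bears a meta-methoxyphenyl group. C9 is a stereocentre as drawn, and it bears a hydrogen and a methoxy group. In the product the four atoms form an open chain. C2 is the ketene carbon, double-bonded to C4 and to oxygen. C5 is an alkene carbon that holds the aryl group, C4 and C9. C9 is an alkene carbon with its hydrogen and methoxy group, no longer a stereocentre, and across C5-C9 the methoxy group is drawn cis to the aryl group. Barriers are told in electronic energy, at B3LYP-D3(BJ)/def2-SVP; barriers are heights above the reactant at its lowest located minimum; nothing was optimised in a solvent model: the gas-phase geometries are kept, and the energy in such a model is computed on them as they are. This step has a barrier of 22.7 kcal/mol in the gas phase and one of 23.1 kcal/mol in a conductor-like polarizable continuum model of toluene; the shift with the change of medium is +0.4 kcal/mol. Across the 919 steps counted in this class, a median shift of +0.8 kcal/mol is found, and a span of +0.3 kcal/mol to +1.1 kcal/mol for eight of ten; this step belongs to those counted and lies within that span. When a further step of the class is taken up, the estimate of the barrier in the conductor-like model of toluene is the value in the gas phase plus 0.8 kcal/mol; that estimate has a margin of 0.5 kcal/mol (so far does the span reach from its median); such a margin leaves the continuum model's own error aside; at 0.5 kcal/mol the margin is over half of the median's 0.8 kcal/mol: the rule says which way the barrier shifts rather than how far. Carried out on this step, the rule gives 22.7 kcal/mol plus 0.8 kcal/mol, that is 23.5 kcal/mol, beside 23.1 kcal/mol computed in the conductor-like model of toluene, and that leaves 0.4 kcal/mol, inside the margin; the barrier in the gas phase, left as it is, lies just as far from the value computed in the conductor-like model of toluene, 0.4 kcal/mol.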